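`c1[c:5]c(ncc1Br)N(C[CH:2]=[CH2:9])C(Nc1c2[C@@H]3CC4(CCN3C(c2ccc1)=O)SCCS4)=O`

How high is the barrier when the radical carbon C5 of the bromopyridine ring meets C2 of the allyl group in the same molecule? We write the step on the board: `c1[c:5]c(ncc1Br)N(C[CH:2]=[CH2:9])C(Nc1c2[C@@H]3CC4(CCN3C(c2ccc1)=O)SCCS4)=O>>N12C(=O)c3c([C@@H]2CC2(CC1)SCCS2)c(NC(N1c2[c:5](cc(cn2)Br)[C@@H:2](C1)[CH2:9])=O)ccc3`. As drawn, the step is a closure of a five-membered ring by an aryl radical onto an allyl group. Reading the drawing, we see that C2-C5 forms and C9-C2 becomes a single bond. In the reactant the unpaired electron stands on C5; in the product it stands on C9, a methylene end outside the new ring. C2 is the inner alkene carbon, bonded to the methylene group on the allyl nitrogen. One neighbour of C5 is the ring carbon bearing that nitrogen; the other neighbour of C5 is the ring carbon next to the bromine-bearing carbon. The same nitrogen also carries the carbonyl group that links it to the polycyclic part of the molecule.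

What do we ask of the transition state? How long is the forming bond, and how long is the alkene bond? For the alkene, the computed structure shows C9-C2 at 1.32 Å at the reactant end. The calculation then has C2-C5 of length 2.35 Å at the transition state, alongside C9-C2 measuring 1.34 Å at the saddle. For comparison, the new ring has a C2-C5 separation of 1.52 Å at the path's end, alongside C9-C2 measuring 1.48 Å at the end of the path.

Now the energies. Here, gas-phase electronic energy is meant, measured from the reactant-side minimum. The origin of the coordinates and energies is the neural network potential OrbMol v2. The ring closure has a 2.1 kcal/mol barrier. And what is the balance between the two sides? The step comes with a -35.3 kcal/mol reaction energy from start to end of the path. The path began from one starting conformer. The potential mimics ωB97M-V in def2-TZVPD.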